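Let us start with what sits on the reacting atoms, taking the step as drawn: `CC(=O)[C:8]#[N+:4][O-:7].CN(C)[C:9]#[C:3]C>>CC(=O)[c:8]1[n:4][o:7][c:3](C)[c:9]1N(C)C`. C8 carries the acetyl group and is tied by a triple bond to N4, which bears the formal positive charge. O7, bonded to N4, bears the formal negative charge. In the other partner, C9 carries the dimethylamino group and C3 carries a methyl group, and these two carbons share a triple bond. Two bonds form, C8-C9 and O7-C3, and the atoms C8, N4, O7, C3 and C9 make up a ring of five atoms in the product as drawn.

The step drawn here, read from left to right, is a 1,3-dipolar cycloaddition of a nitrile oxide to an alkyne.

We locate the saddle point and the minima on both sides at B3LYP-D3(BJ)/def2-SVP in the gas phase, and every other level on our board is a single point on those geometries. One convention for the board: unless something else is named, an energy here is an electronic energy at B3LYP-D3(BJ)/def2-SVP in the gas phase and a barrier is counted from the complex of the two partners. How high is the barrier at the geometry's own level? What does each of the other levels give for this saddle point? And how far does each of those numbers stand from the geometry's own?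

Let us write the barriers down the board. The geometry's own level gives the step a 20.3 kcal/mol barrier at B3LYP-D3(BJ)/def2-SVP in the gas phase, in electronic energy, above the complex of the two partners. The next entry is a 20.3 kcal/mol barrier at B3LYP/def2-SVP//B3LYP-D3(BJ)/def2-SVP in the gas phase, in electronic energy, above the complex of the two partners. Beneath it we write a 20.5 kcal/mol barrier at B3LYP-D3(BJ)/def2-TZVP//B3LYP-D3(BJ)/def2-SVP in the gas phase, in electronic energy, above the complex of the two partners. The last two entries belong to another functional, and the step shows a 25.4 kcal/mol barrier at M06-2X/6-311+G(d,p)//B3LYP-D3(BJ)/def2-SVP in the gas phase, in electronic energy, above the complex of the two partners. The bottom entry is a 26.8 kcal/mol barrier at M06-2X/def2-TZVP//B3LYP-D3(BJ)/def2-SVP in the gas phase, in electronic energy, above the complex of the two partners.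

What about the other end of the path, where the ring stands closed? Taking the levels in the same order, we begin with a reaction energy of -74.5 kcal/mol at B3LYP-D3(BJ)/def2-SVP in the gas phase, in electronic energy, between the minima at the two ends of the path. Beside it goes a reaction energy of -73.8 kcal/mol at B3LYP/def2-SVP//B3LYP-D3(BJ)/def2-SVP in the gas phase, in electronic energy, between the minima at the two ends of the path. The third entry is a reaction energy of -70.6 kcal/mol at B3LYP-D3(BJ)/def2-TZVP//B3LYP-D3(BJ)/def2-SVP in the gas phase, in electronic energy, between the minima at the two ends of the path. The calculation then gives a reaction energy of -78.4 kcal/mol at M06-2X/6-311+G(d,p)//B3LYP-D3(BJ)/def2-SVP in the gas phase, in electronic energy, between the minima at the two ends of the path. We close this list with a reaction energy of -76.8 kcal/mol at M06-2X/def2-TZVP//B3LYP-D3(BJ)/def2-SVP in the gas phase, in electronic energy, between the minima at the two ends of the path.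

Now we go back to the barriers and set each one against the geometry's own level, keeping the same order. From B3LYP-D3(BJ)/def2-SVP to B3LYP/def2-SVP//B3LYP-D3(BJ)/def2-SVP the barrier, counted from the complex of the two partners, moves by 0.0 kcal/mol: the two values count as about the same; both barriers are in electronic energy in the gas phase. Next on the board, with B3LYP-D3(BJ)/def2-SVP as the reference, B3LYP-D3(BJ)/def2-TZVP//B3LYP-D3(BJ)/def2-SVP moves the barrier, counted from the complex of the two partners, by no more than 0.2 kcal/mol, in electronic energy in the gas phase: the two values count as about the same. For the third comparison, with B3LYP-D3(BJ)/def2-SVP as the reference, M06-2X/6-311+G(d,p)//B3LYP-D3(BJ)/def2-SVP gives a barrier, counted from the complex of the two partners, that is 5.1 kcal/mol higher, in electronic energy in the gas phase. And for the last one, with B3LYP-D3(BJ)/def2-SVP as the reference, M06-2X/def2-TZVP//B3LYP-D3(BJ)/def2-SVP gives a barrier, counted from the complex of the two partners, that is 6.5 kcal/mol higher, in electronic energy in the gas phase.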